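Question: how high is the barrier of the step `C[C@@H]1[C@@H]([N+](=O)[O-])[C@:9]2(C)[N:8]=[CH:3][C@H:6]1[N:5]=[N:2]2>>C[C@@H]1[C@@H]([N+](=O)[O-])[C:9](C)=[N:8][CH:3]=[CH:6]1.[N:5]#[N:2]`, and from what is that barrier counted?

C9 carries a methyl group and is joined to N8, to N2 and to the ring carbon that bears the nitro group. C6 carries one hydrogen and is joined to C3, to N5 and to the ring carbon that bears the second methyl group. N2 and N5 share a double bond, and so do C3 and N8. Two bonds break, C9-N2 and N5-C6. C9-N8 rises to a double bond, C6-C3 rises to a double bond, and C3-N8 drops to a single bond. N2-N5 ends as the triple bond of dinitrogen.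

As drawn, from left to right, this step is a retro-Diels-Alder loss of dinitrogen from the bicyclic adduct of an azine and an alkene.

The forecaster reasoned that this loss should be easy. It reasoned that the strong triple bond of dinitrogen would give the product side a great gain in bond energy. The forecaster expected the conjugated ring of the product to add to that gain. A reaction energy strongly downhill would be the result.

For the numbers that follow, energies are given in electronic energy at ωB97M-V/def2-TZVP//B3LYP-D3(BJ)/def2-SVP in the gas phase, unless something else is named, and a barrier is counted from the reactant at its lowest located minimum. The calculation gives a 10.0 kcal/mol barrier in electronic energy above the reactant at its lowest located minimum at ωB97M-V/def2-TZVP//B3LYP-D3(BJ)/def2-SVP in the gas phase. On the height of this climb, the blind forecast of 26.0 kcal/mol for the barrier in electronic energy above the reactant at its lowest located minimum at ωB97M-V/def2-TZVP//B3LYP-D3(BJ)/def2-SVP in the gas phase lies 16.0 kcal/mol over the calculated value.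

With one molecule going in, the count starts from a minimum of the reactant, and two such minima are in use: its lowest one and the one at the reactant end of the path. The path's own figure is a 10.0 kcal/mol barrier in electronic energy above the minimum at the reactant end of the path at ωB97M-V/def2-TZVP//B3LYP-D3(BJ)/def2-SVP in the gas phase.

The level of theory is the next thing to vary, on unchanged geometries. Side by side, the barrier in electronic energy above the reactant at its lowest located minimum in the gas phase, always with the saddle point and the minima on both sides as optimised at B3LYP-D3(BJ)/def2-SVP, comes to 6.4 kcal/mol at B3LYP-D3(BJ)/def2-SVP, 8.6 kcal/mol at M06-2X/6-311+G(d,p), 9.2 kcal/mol at M06-2X/6-31G(d), 11.1 kcal/mol at ωB97X-D/def2-SVP and 10.0 kcal/mol at ωB97M-V/def2-TZVP. Each shift now starts from the level on which those geometries were optimised. In electronic energy in the gas phase, the change from B3LYP-D3(BJ)/def2-SVP to M06-2X/6-311+G(d,p)//B3LYP-D3(BJ)/def2-SVP raises the barrier, counted from the reactant at its lowest located minimum, by 2.3 kcal/mol. Likewise, in electronic energy in the gas phase, the change from B3LYP-D3(BJ)/def2-SVP to M06-2X/6-31G(d)//B3LYP-D3(BJ)/def2-SVP raises the barrier, counted from the reactant at its lowest located minimum, by 2.9 kcal/mol. Finally, in electronic energy in the gas phase, the change from B3LYP-D3(BJ)/def2-SVP to ωB97X-D/def2-SVP//B3LYP-D3(BJ)/def2-SVP raises the barrier, counted from the reactant at its lowest located minimum, by 4.8 kcal/mol.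

The step leads to the six-membered ring of the product and free dinitrogen. Its energy balance opens with a -38.4 kcal/mol reaction energy in electronic energy between the minima at the two ends of the path at ωB97M-V/def2-TZVP//B3LYP-D3(BJ)/def2-SVP in the gas phase. Beside it stands a -36.7 kcal/mol reaction energy in electronic energy between the minima at the two ends of the path at B3LYP-D3(BJ)/def2-SVP in the gas phase. Dinitrogen then leaves the ring behind. The final figure is a -36.5 kcal/mol reaction energy in electronic energy between the separate, relaxed molecules of the two sides at ωB97M-V/def2-TZVP//B3LYP-D3(BJ)/def2-SVP in the gas phase. For the step as a whole, the blind forecast of -46.0 kcal/mol for the reaction energy in electronic energy between the separate, relaxed molecules of the two sides at ωB97M-V/def2-TZVP//B3LYP-D3(BJ)/def2-SVP in the gas phase lies 9.5 kcal/mol under the calculated value.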